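`[H]/N=[CH:9]\[CH:4](C)[CH:1](N)[C:5](C)=O`

A: Two bonds have to form, C1-C9 and C4-C5, and two have to break, C1-C5 and C4-C9. The reaction as drawn is `[H]/N=[CH:9]\[CH:4](C)[CH:1](N)[C:5](C)=O>>[H]/N=[CH:9]\[CH:1](N)[CH:4](C)[C:5](C)=O`.
B: Read the reactant off for me, atom by atom.
A: C9 is the imine carbon, and its nitrogen carries a hydrogen. C9 is joined to C4, which carries a methyl group. C4 is joined to C1, which carries the amino group. C1 is joined to C5, the carbonyl carbon of the acetyl group.
B: And the product side?
A: C1 and C4 stay joined to each other, and each keeps its own group. C9 now stands on C1, and C5 stands on C4.
B: So the amino carbon and the methyl carbon have traded places between the imine carbon and the carbonyl carbon.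
A: Yes, and the reacting atoms C1, C4, C5 and C9 form a ring of four atoms at the transition state.
B: What do the numbers mean in this case?
A: What follows is electronic energy at B3LYP-D3(BJ)/def2-SVP in the gas phase wherever nothing else is named, with each barrier counted from the minimum at the reactant end of the path. For the bonds, by bond order is meant the Wiberg bond order in the IAO basis.
B: Then go along the path from the reactant end. Which atoms come up?
A: Take C4 and C5, the pair of the new bond C4-C5: at 2% of the stretch of the path in which the bonds change the electronic energy at B3LYP-D3(BJ)/def2-SVP in the gas phase is 45.3 kcal/mol above the minimum at the reactant end of the path, with C1-C9 at 2.47 Å (bond order 0.04), C4-C5 at 2.04 Å (0.36), C1-C5 at 1.46 Å (1.02), C4-C9 at 1.47 Å (1.07).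
B: Do the four bonds change together or one after the other?
A: Along the path C4-C5 changes before C1-C9, and along the path C4-C5 changes before C4-C9. Along the path C1-C5 lags behind C4-C5.
B: And the two bonds at C9?
A: Along the path C1-C9 and C4-C9 change together. Along the path the bonds change in one stage.
B: Where does the transition state lie?
A: The transition state comes at 66% of the stretch of the path in which the bonds change. Judged by how far the bond changes have come at the transition state, 56% on average (under 40% early, over 60% late), the transition state is central; the per cent of the stretch says where it lies on the way, which is another measure.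
B: How high does it stand?
A: The calculation gives a 94.7 kcal/mol barrier in electronic energy above the minimum at the reactant end of the path at B3LYP-D3(BJ)/def2-SVP in the gas phase. Beside it stands a 97.1 kcal/mol barrier in electronic energy above the minimum at the reactant end of the path at ωB97M-V/def2-TZVP//B3LYP-D3(BJ)/def2-SVP in the gas phase.
B: Which of the two new bonds has come further there?
A: C4-C5 is further along than C1-C9 at the transition state.
B: Now the atoms at that point, please.
A: Take C1, which holds both C1-C9 and C1-C5: at 66% of the stretch of the path in which the bonds change the electronic energy at B3LYP-D3(BJ)/def2-SVP in the gas phase is 94.7 kcal/mol above the minimum at the reactant end of the path, with C1-C9 at 1.81 Å (bond order 0.53), C4-C5 at 1.54 Å (0.87), C1-C5 at 1.67 Å (0.66), C4-C9 at 1.85 Å (0.51). The point at 66% of that stretch is not the path's end: its energy stands 92.8 kcal/mol above the minimum at the product end of the path. The calculation gives a reaction energy in electronic energy between the minima at the two ends of the path at B3LYP-D3(BJ)/def2-SVP in the gas phase that comes to 1.9 kcal/mol.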